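The task is to follow the step `COc1ccc(-[n:1]2[n:4][n:9][c:7](C)[n:5]2)cc1>>COc1ccc([N-:1][N+:5]#[C:7]C)cc1.[N:4]#[N:9]` along its path, and to give the height of its barrier and the course of its bonds.

No bond has to be made; two have to be broken, C7-N9 and N1-N4. The reactant `COc1ccc(-[n:1]2[n:4][n:9][c:7](C)[n:5]2)cc1` holds a five-membered ring of four nitrogen atoms and one carbon atom. In that ring N1 carries the methoxyphenyl group, C7 carries the methyl group, and N5 stands between C7 and N1. N4 and N9 are neighbours, so cutting the two bonds releases them as the pair `[N:4]#[N:9]`. Each of the two bonds has its other end on an atom of the part that remains: C7 for C7-N9, N1 for N1-N4. That part is `COc1ccc([N-:1][N+:5]#[C:7]C)cc1`, an open chain through N1, N5 and C7, with a negative formal charge on N1 and a positive one on N5. As drawn in the products, C7-N5 and N4-N9 are triple bonds.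

As drawn, from left to right, this step is a loss of dinitrogen from a 2-substituted tetrazole to a nitrile imine.

Still open are the place of the transition state, the height of the barrier and the order in which the two bonds change. For the energies along the path, the level is B3LYP-D3(BJ)/def2-SVP in the gas phase, the energies are given in electronic energy and a barrier is counted from the minimum at the reactant end of the path, unless something else is named. For the bonds, the bond orders are of Wiberg's kind, in the IAO basis.

Look at N1-N4 and C7-N9 on the climb. In the calculation, 26% of the way along the stretch of the path in which the bonds change, the electronic energy at B3LYP-D3(BJ)/def2-SVP in the gas phase lies 27.8 kcal/mol above the minimum at the reactant end of the path; C7-N9 measures 1.40 Å (bond order 1.15), N1-N4 measures 1.82 Å (0.73). Do the two bonds change together or one after the other? Along the path C7-N9 lags behind N1-N4. Bond by bond, N1-N4 is half changed at 32% of the stretch of the path in which the bonds change, and C7-N9 is half changed at 56% of that stretch.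

Where does the transition state lie? The transition state comes at 61% of that stretch. Is it early or late? Early or late is judged here by the bond orders: on average the two breaking bonds have come 69% of their way at the transition state (early under 40%, late over 60%), which makes it late; the place on the way, in per cent of the stretch, is a second measure. How high is the barrier? The climb comes out as a barrier of 40.1 kcal/mol at B3LYP-D3(BJ)/def2-SVP in the gas phase, in electronic energy, above the minimum at the reactant end of the path. Beside it stands a barrier of 47.9 kcal/mol at ωB97M-V/def2-TZVP//B3LYP-D3(BJ)/def2-SVP in the gas phase, in electronic energy, above the minimum at the reactant end of the path.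

Beyond the transition state, the bonds to look at are again C7-N9 and N1-N4. On the computed path, 76% of the way along the stretch of the path in which the bonds change, the electronic energy at B3LYP-D3(BJ)/def2-SVP in the gas phase lies 36.5 kcal/mol above the minimum at the reactant end of the path; C7-N9 measures 2.04 Å (bond order 0.26), N1-N4 measures 2.30 Å (0.18). The path goes on beyond the point at 76% of that stretch: the energy there is still 16.1 kcal/mol above the minimum at the product end of the path. The calculation gives a reaction energy of 20.4 kcal/mol at B3LYP-D3(BJ)/def2-SVP in the gas phase, in electronic energy, between the minima at the two ends of the path.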